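`CC[C:7]#[N+:5][CH2-:2].C[C:4](C)=[CH:3]C(F)F>>CC[C:7]1=[N:5][CH2:2][C:4](C)(C)[C@H:3]1C(F)F`

`CC[C:7]#[N+:5][CH2-:2].C[C:4](C)=[CH:3]C(F)(F)F>>CC[C:7]1=[N:5][CH2:2][C:4](C)(C)[C@H:3]1C(F)(F)F`

The pair shown is made of two reactions of a single class: each time, from left to right as drawn, a 1,3-dipolar cycloaddition of a nitrile ylide to an alkene.

The difluoromethyl member and the trifluoromethyl member differ in the group on C3: its carbon bears two fluorine atoms and a hydrogen in the difluoromethyl member, three fluorine atoms in the trifluoromethyl member. On the left-hand side of each reaction stand two separate molecules. One, in both members, is a nitrile ylide with an ethyl group on C7, a carbon-nitrogen triple bond, a positive formal charge on N5 and a negative formal charge on the methylene end C2. The other is an alkene with a double bond between C3 and C4; C4 bears two methyl groups, C3 a hydrogen and the group that varies. On the right-hand side stands one molecule, built on a five-membered ring that holds one nitrogen atom. Here C7-C3 and C2-C4 form, two new bonds. C3-C4 drops to a single bond, and the carbon-nitrogen triple bond of the nitrile ylide appears as a double bond. No bond is gone altogether. The varied group is bonded directly to C3 on both sides: on the left to a carbon of the alkene double bond, on the right to a ring carbon that holds the new bond to C7.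

The four numbers rest on the structures optimised at B3LYP-D3(BJ)/def2-SVP; the four reaction energies are electronic energies, computed for the gas phase; reaction energies are ranked with their signs, the more negative being the lower, and not ranked at 1.0 kcal/mol or less apart; either member's reaction energy is a difference between the separate, relaxed molecules of the two sides: right-hand side less left-hand side. For the reaction energy at B3LYP-D3(BJ)/def2-SVP the calculation returns -72.4 kcal/mol for the difluoromethyl member and -71.8 kcal/mol for the trifluoromethyl member; neither is named as the lower, since 0.6 kcal/mol is too close to call. Taken at B3LYP-D3(BJ)/def2-TZVP, the reaction energy is -65.2 kcal/mol in the difluoromethyl member's case and -63.8 kcal/mol in the trifluoromethyl member's; the difluoromethyl member's reaction energy is the lower of the two, by 1.4 kcal/mol. The difference, the trifluoromethyl member's reaction energy less the difluoromethyl member's, is what a formal exchange would cost or give: the trifluoromethyl member's reaction forwards together with the difluoromethyl member's backwards. On going from B3LYP-D3(BJ)/def2-SVP to B3LYP-D3(BJ)/def2-TZVP the reaction energy of the difluoromethyl member shifts by +7.2 kcal/mol, the one of the trifluoromethyl member by +8.0 kcal/mol; the difference was +0.6 kcal/mol and becomes +1.4 kcal/mol: a change of 0.8 kcal/mol. For 328 counted pairs from 315 reactions of the class, this change of level shifts a reaction energy by 5.0 kcal/mol and the difference within a pair by 0.5 kcal/mol, median sizes; in eight pairs out of ten the difference changes by at most 1.1 kcal/mol; for the 225 pairs that can be ranked at B3LYP-D3(BJ)/def2-SVP, the ranking at B3LYP-D3(BJ)/def2-TZVP is the same in 195, reversed in none and too close to call in 30; this pair is one of the pairs counted for the class. On a further pair from this class, the difference at B3LYP-D3(BJ)/def2-SVP is kept as the estimate at B3LYP-D3(BJ)/def2-TZVP, with 1.1 kcal/mol either way covering eight cases out of ten; in 195 of the 225 ranked pairs the lower member stays the same; one reaction energy alone shifts by 5.0 kcal/mol in the median, at least double the 0.5 kcal/mol of a difference; the accuracy of either level is not what these counts test. Carried over unchanged, this pair's difference would be off by 0.8 kcal/mol, within the 1.1 kcal/mol allowed; and a ranking is possible at B3LYP-D3(BJ)/def2-TZVP (the difluoromethyl member lower) but not at B3LYP-D3(BJ)/def2-SVP.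

How often such an estimate holds was counted on some computed cases of the class; for further cases it may hold less often.

B3LYP-D3(BJ)/def2-TZVP puts the reaction energies too high: on the same geometries ωB97M-V/def2-TZVP gives -78.4 kcal/mol for the difluoromethyl member and -77.4 kcal/mol for the trifluoromethyl member.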